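`O=[C:8]1[CH2:7][C@H:2]2N[C@@H:3]12`

Which bonds have to be made and broken among C2, C3, C7 and C8 in `O=[C:8]1[CH2:7][C@H:2]2N[C@@H:3]12>>O=[C:8]=[CH:3]N[CH:2]=[CH2:7]`? This step is classed by the bonds that change in it: two carbon-carbon bonds break and two carbon-carbon single bonds become double bonds; the other members are steps that start from one molecule, taken from two public data sets and computed anew, that share this pattern. Membership goes by the changing bonds and by which of them share an atom, not by what else the molecule bears; the largest member has 10 non-hydrogen atoms.

What does the reactant hold? It has two rings that share the C2-C3 bond: a three-membered ring of C2, C3 and the nitrogen, and a four-membered ring of C2, C3, C8 and C7. The nitrogen carries one hydrogen.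

What sits at the reacting atoms? C8 is the carbonyl carbon, double-bonded to its oxygen and singly bonded to C7 and C3. C7 is a methylene carbon with two hydrogens. C2 and C3 each bear one hydrogen and the ring nitrogen.

Which bonds break? C8-C7 breaks and C2-C3 breaks. These two bonds of the four-membered ring share no atom, and C2-C3 is a bond of the three-membered ring as well.

Which bonds change their order? C8-C3 rises to a double bond and C7-C2 rises to a double bond. At the saddle point, C2, C3, C7 and C8 form a ring of four atoms.

What is new in the product? It is an open chain with two new double bonds. C8 is now a ketene carbon, bearing the oxygen and C3. C3 bears one hydrogen and the nitrogen. C2 bears one hydrogen, the nitrogen and C7, and C7 is a terminal methylene carbon.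

B3LYP-D3(BJ)/def2-SVP for energies, geometries and harmonic frequencies alike, an ideal gas at 298.15 K and 1 atm; in this class one molecule passes through the saddle point, and barriers count from the minimum at the reactant end of the path. To the electronic barrier are added the changes in zero-point energy and thermal enthalpy and the entropy term, which is minus the temperature times the change in entropy. This step has an electronic barrier of 23.3 kcal/mol; in free energy it stands at 21.8 kcal/mol: a correction of -1.5 kcal/mol. The class is counted over 63 steps: their median correction is -3.3 kcal/mol, and four in five of them fall between -5.0 kcal/mol and -1.7 kcal/mol; the step told here lies over that range. With 3.3 kcal/mol taken off, the electronic barrier met the barrier in free energy within 1.7 kcal/mol in at least four of five counted steps; the same serves for a further step of the class. Here: 20.0 kcal/mol with the median correction, 21.8 kcal/mol by the calculation: 1.8 kcal/mol apart, outside the margin.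

How often such an estimate holds was counted on some computed cases of the class; for further cases it may hold less often.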